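Note to self, one step to keep for calibration, structures up front: `COC(=O)[CH-:5][N+:7](=O)[O-].C[C:3]1=[CH:6]CCC[C:9]1=[O:8]>>COC(=O)[C@H:5]([N+:7](=O)[O-])[C@H:6]1CCC[C:9]([O-:8])=[C:3]1C`.

The forecaster thought of C5 as a heavily delocalized carbanion, with its negative charge spread onto the oxygens of the nitro and ester groups. Such an anion should be a reluctant nucleophile, and it should pay for that delocalization as the new bond forms.

Now what the drawing itself gives. C5 carries the formal negative charge and bears a nitro group and a methyl ester. The ring of the other molecule has six atoms. C3 and C6 are joined by the ring double bond, C3 bears a methyl group and is also joined to C9, and C9 is the ketone carbon with O8 on it. On the right of the arrow, C5-C6 forms, C6-C3 drops to a single bond, C3-C9 rises to a double bond and C9-O8 drops to a single bond, with the formal negative charge now on O8.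

The step drawn here, read from left to right, is a conjugate addition to an unsaturated carbonyl compound.

Partner A is `COC(=O)[CH-:5][N+:7](=O)[O-]`, which bears C5 and N7, and partner B is `C[C:3]1=[CH:6]CCC[C:9]1=[O:8]`, which bears C3, C6, O8 and C9.

Back to the forecaster's reasoning. The forecaster reasoned that the methyl group on C3 would make C6 somewhat less electrophilic. The forecaster expected the charge to pass from a well-stabilized carbanion to a less stabilized site at O8. That shift should cost energy, and the forecaster concluded that the transition state would be late. The forecaster argued that a late transition state would show considerable bond formation between C5 and C6, and that the distance would sit well short of the encounter complex. The forecaster reasoned that the stabilized anion and the deactivated acceptor would together fix the height of the barrier above the complex.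

Three things to check, then: the length of the new bond, the look of the transition state, the height of the barrier.

What does the new bond look like in the calculation? The path closes with C5-C6 at 1.58 Å at the product end of the path. Back along the path comes C5-C6 at 1.88 Å at the transition state. The forecast of 2.08 Å for C5-C6 is 0.20 Å longer than the calculated value.

How far have the bonds come at that point? Bond orders are Wiberg bond orders in the IAO basis and charges are IAO charges, at B3LYP-D3(BJ)/ma-def2-SVP (with p functions on hydrogen). The new bond has a bond order of 0.58 for C5-C6 at the transition state, and C5-C6 has made 63% of its change in bond order. Around the ring the computed structure has a bond order of 1.27 for C6-C3, a bond order of 1.32 for C3-C9 and a bond order of 1.48 for C9-O8. On the other side of the new bond stands a bond order of 1.06 for C5-N7. The place of the saddle point along the path: the blind forecast that the transition state would be late holds: the saddle point is late.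

Energies now. What follows is electronic energy at ωB97M-V/def2-TZVP on geometries from B3LYP-D3(BJ)/ma-def2-SVP (with p functions on hydrogen) in a conductor-like polarizable continuum model of dimethyl sulfoxide wherever nothing else is named, with each barrier counted from the complex of the two partners; the geometries were optimised in that medium too.

What do the frontier orbitals of the two partners look like? Partner A has the HOMO of partner A at -6.1 eV at B3LYP-D3(BJ)/ma-def2-SVP (with p functions on hydrogen). Its empty counterpart is the LUMO of partner A at -1.4 eV at B3LYP-D3(BJ)/ma-def2-SVP (with p functions on hydrogen). Partner B has the HOMO of partner B at -7.1 eV at B3LYP-D3(BJ)/ma-def2-SVP (with p functions on hydrogen). Its empty counterpart is the LUMO of partner B at -1.7 eV at B3LYP-D3(BJ)/ma-def2-SVP (with p functions on hydrogen). The gap from the HOMO of partner B to the LUMO of partner A at B3LYP-D3(BJ)/ma-def2-SVP (with p functions on hydrogen), 5.7 eV, is larger than the gap from the HOMO of partner A to the LUMO of partner B at B3LYP-D3(BJ)/ma-def2-SVP (with p functions on hydrogen), 4.3 eV.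

What does it cost each partner to reach the geometry of the saddle point? The electronic distortion energy of partner A at B3LYP-D3(BJ)/ma-def2-SVP (with p functions on hydrogen) in a conductor-like polarizable continuum model of dimethyl sulfoxide, 8.1 kcal/mol, is smaller than that of partner B, 19.2 kcal/mol. Set against that cost stands an electronic interaction energy of -14.0 kcal/mol between the two distorted partners at the transition state at B3LYP-D3(BJ)/ma-def2-SVP (with p functions on hydrogen) in a conductor-like polarizable continuum model of dimethyl sulfoxide.

The step as a whole comes to a reaction energy of 13.0 kcal/mol in electronic energy between the minima at the two ends of the path at ωB97M-V/def2-TZVP//B3LYP-D3(BJ)/ma-def2-SVP (with p functions on hydrogen) in a conductor-like polarizable continuum model of dimethyl sulfoxide.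

And how high is the climb? One figure to note is a 13.4 kcal/mol barrier in electronic energy above the separated molecules at B3LYP-D3(BJ)/ma-def2-SVP (with p functions on hydrogen) in a conductor-like polarizable continuum model of dimethyl sulfoxide. The figure for the convention of these notes is a 21.3 kcal/mol barrier in electronic energy above the complex of the two partners at ωB97M-V/def2-TZVP//B3LYP-D3(BJ)/ma-def2-SVP (with p functions on hydrogen) in a conductor-like polarizable continuum model of dimethyl sulfoxide. The blind forecast of 16.0 kcal/mol for the barrier in electronic energy above the complex of the two partners at ωB97M-V/def2-TZVP//B3LYP-D3(BJ)/ma-def2-SVP (with p functions on hydrogen) in a conductor-like polarizable continuum model of dimethyl sulfoxide lies 5.3 kcal/mol under the calculated value.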